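Start at the reactant end of the path, with the two partners as drawn and every bond still in its starting place. The reaction as drawn is `C[O:1][C:6][O:8]C.C[SiH3:5]>>C[O:1][C@@H:6]([O:8]C)[SiH2:5]C`. The step drawn here, read from left to right, is an insertion of a singlet carbene into the Si-H bond of a hydrosilane. On the left, C6 has two neighbours only, O1 and O8, and each of those oxygens carries a methyl group. The silane beside it has Si5 carrying a methyl group and three hydrogens, and one of those hydrogens is named H5. On the right, C6 has four neighbours: O1, O8, Si5 and the former H5. Silicon keeps its methyl group and two hydrogens. Ticking off the atoms on the two sides gives two bonds that form, C6-Si5 and C6-H5, and one that breaks, Si5-H5. The same carbon, C6, ends up on both new bonds, and H5 swaps silicon for carbon as its partner. The three methyl groups stay on the atoms that hold them.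

Some ground rules for the numbers come next. By bond order is meant the Wiberg bond order in the IAO basis. Barriers are counted from the complex of the two partners; unless something else is named they are given in electronic energy, in the gas phase, at B3LYP-D3(BJ)/def2-SVP.

The three bonds to look at are C6-Si5, C6-H5 and Si5-H5. In the calculation, 2% into the stretch of the path in which the bonds change, the electronic energy at B3LYP-D3(BJ)/def2-SVP in the gas phase stands at 3.3 kcal/mol above the complex of the two partners; C6-Si5 is 2.72 Å long (bond order 0.13), C6-H5 is 2.49 Å long (0.02), Si5-H5 is 1.49 Å long (0.92).

Where does the transition state lie? On the computed path, the transition state lies at 76% of the stretch of the path in which the bonds change. Judged by how far the bond changes have come, the transition state is central. How high does the climb go? The calculation gives a barrier in electronic energy above the complex of the two partners at B3LYP-D3(BJ)/def2-SVP in the gas phase that comes to 17.0 kcal/mol. Beside it stands a barrier in electronic energy above the complex of the two partners at ωB97M-V/def2-TZVP//B3LYP-D3(BJ)/def2-SVP in the gas phase that comes to 18.5 kcal/mol.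

Back to the same three bonds, with the eye on H5. The calculation shows that 76% into the stretch of the path in which the bonds change, the electronic energy at B3LYP-D3(BJ)/def2-SVP in the gas phase stands at 17.0 kcal/mol above the complex of the two partners; C6-Si5 is 1.97 Å long (bond order 0.65), C6-H5 is 1.74 Å long (0.36), Si5-H5 is 1.68 Å long (0.46). At 76% of that stretch the path is not yet at its end: the energy there lies 55.1 kcal/mol above the minimum at the product end of the path. For the step as a whole, the calculation has a -38.1 kcal/mol reaction energy in electronic energy between the minima at the two ends of the path at B3LYP-D3(BJ)/def2-SVP in the gas phase. The path runs in one stage.

Do the three bonds change together or one after the other? Along the path C6-Si5 changes before Si5-H5, and along the path C6-H5 lags behind C6-Si5. Where along the path does each of the three bonds pass its midpoint? C6-Si5 is half changed at 57% of the stretch of the path in which the bonds change, Si5-H5 is half changed at 75% of that stretch, and C6-H5 is half changed at 80% of that stretch. And at the transition state, how does C6-Si5 stand against the other two bonds? C6-Si5 is further along than C6-H5 at the transition state, and C6-Si5 is further along than Si5-H5 at the transition state.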